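How far does the barrier of this step depend on the kind of calculation, and what do I allow for on the next step like it?

Take the drawing and read off what sits on the reacting atoms: `CO[B:2](OC)[CH2:9][CH:6]=[CH2:8].FC(F)C[CH:1]=[O:3]>>CO[B:2](OC)[O:3][C@@H:1](CC(F)F)[CH2:8][CH:6]=[CH2:9]`. The step drawn here, read from left to right, is an allylboration of an aldehyde.

In the boron partner, B2 bears two methoxy groups and the chain that starts at C9. C9 is a methylene group joined to C6, and C6 carries one hydrogen and a double bond to the terminal methylene C8. In the aldehyde, C1 bears one hydrogen and a double bond to O3, and its remaining bond goes to a methylene group that carries a difluoromethyl group. The carbon with the two fluorines stands two bonds from C1.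

Now the changes. Two bonds form and one breaks: C8-C1 forms, joining the terminal methylene of the boron partner to the aldehyde carbon; B2-O3 forms, joining boron to the aldehyde oxygen; C9-B2 breaks. Three further bonds change order: C6-C9 rises to a double bond, C8-C6 drops to a single bond, and O3-C1 drops to a single bond. Note that the carbon that bonds to C1 is C8, and that C9, the carbon that held boron, is a different one. B2, O3, C1, C8, C6 and C9 are the reacting atoms, and at the saddle point they form a ring of six atoms, a chair.

The product is new in its two bonds: O3 now links B2, which keeps its two methoxy groups, to C1, and C1, a stereocentre as drawn, bears the allyl chain through C8, which ends in the new terminal methylene C9.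

Electronic energies in the gas phase, barriers from the complex of the two partners; both levels on geometries from B3LYP-D3(BJ)/def2-SVP. The two molecules first bind to a complex that lies 11.9 kcal/mol below them at B3LYP-D3(BJ)/def2-SVP; from the separated molecules the saddle point stands at 0.5 kcal/mol: the barriers here count from the complex, where the climb starts. One caution: in a basis of this size each partner borrows the other's basis functions once the two are close, which lowers the complex and the transition state by a few kcal/mol against the separated molecules (basis-set superposition). The barrier of this step: 12.4 kcal/mol at B3LYP-D3(BJ)/def2-SVP; 14.5 kcal/mol at ωB97M-V/def2-TZVP; the move, +2.1 kcal/mol. For that change the class's median is +3.5 kcal/mol over 112 steps computed alike; eight of ten lie between +2.6 kcal/mol and +4.8 kcal/mol; this step lies under the lower end of that span. Add the class's median to a barrier at B3LYP-D3(BJ)/def2-SVP: in eight of ten or more of these steps the sum lay within 1.3 kcal/mol of the barrier at ωB97M-V/def2-TZVP; on a next step of the class allow for as much. For this step the sum is 15.9 kcal/mol and the barrier at ωB97M-V/def2-TZVP 14.5 kcal/mol: 1.4 kcal/mol apart, outside the allowance; taken as it is, the barrier at B3LYP-D3(BJ)/def2-SVP misses that at ωB97M-V/def2-TZVP by 2.1 kcal/mol; this step is itself among the 112 steps counted.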